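I start from the drawing: `F/[CH:6]=[C:2](Cl)/[CH:8]=[CH:9]\[CH3:4]>>F[CH2:6]/[C:2](Cl)=[CH:8]\[CH:9]=[CH2:4]`.

The forecaster thought of a hydrogen moving across a conjugated diene.

The step drawn here, read from left to right, is a [1,5]-sigmatropic hydrogen shift.

Now I read the structures for myself. On the left, C4 is a methyl carbon on C9, and H4 is one of its hydrogens. C9 is double-bonded to C8. C8 is joined to C2, which carries the chlorine. C2 is double-bonded to C6, which carries the fluorine. The chain runs C4, C9, C8, C2, C6, so H4 has to travel from one end to the other. On the right, C4 is a methylene end and C6 has become a carbon with a fluorine and two hydrogens. H4-C6 forms. H4-C4 breaks. C4-C9 and C8-C2 each rise to a double bond. C9-C8 and C2-C6 each drop to a single bond. I commit to that reading before I touch any number.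

Next comes the forecaster's reasoning. The forecaster reasoned that the cost would lie in the hydrogen passing through a bridging position while the pi system reorganized. It thought the chlorine on C2 would stabilise both ends similarly. The fluorine on C6 should lower the energy of the accepting carbon. It should also ease a hydride-like transfer toward that carbon by a slight amount. The forecaster argued that turning a vinyl fluoride into an alkyl fluoride would cost a little. Making a less substituted terminal alkene should cost a little too. The forecaster concluded that the product would lie slightly above the reactant. The forecaster judged that these effects would move the barrier only slightly. It pictured H4 roughly equidistant from C4 and C6 at the transition state. The forecaster expected each partial bond to be stretched, with H4-C6 a little longer because of that slightly uphill product, but it had Hammond's postulate backwards: an uphill step points to a later transition state and a shorter forming bond. It concluded that the transition state would be central.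

Now I turn to the calculation. Unless something else is named, an energy here is an electronic energy at ωB97M-V/def2-TZVP on geometries from B3LYP-D3(BJ)/def2-SVP in the gas phase and a barrier is counted from the minimum at the reactant end of the path.

How high is the climb? The calculation gives a barrier of 37.4 kcal/mol at ωB97M-V/def2-TZVP//B3LYP-D3(BJ)/def2-SVP in the gas phase, in electronic energy, above the minimum at the reactant end of the path. The blind forecast of 38.0 kcal/mol for the barrier in electronic energy above the minimum at the reactant end of the path at ωB97M-V/def2-TZVP//B3LYP-D3(BJ)/def2-SVP in the gas phase was 0.6 kcal/mol too high, which counts as a hit.

I note the balance of the step as well: a 2.0 kcal/mol reaction energy at ωB97M-V/def2-TZVP//B3LYP-D3(BJ)/def2-SVP in the gas phase, in electronic energy, between the minima at the two ends of the path.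

Is there a stop along the way? The path has a single stage.

On to the geometry, beginning with the bond that breaks. The optimised reactant has H4-C4 measuring 1.10 Å at the reactant end of the path. The saddle structure has H4-C4 measuring 1.42 Å at the transition state. The forecast of 1.42 Å for H4-C4 was exactly right, which counts as a hit.

I cross to the receiving carbon. Here I find H4-C6 measuring 1.43 Å. The forecast of 1.44 Å for H4-C6 was 0.01 Å too long, which counts as a hit.

That new bond ends as H4-C6 measuring 1.10 Å at the product end of the path.

Now I want electrons, in the form of bond orders and charges. The bond orders are of Wiberg's kind, in the IAO basis and the charges are IAO charges, at B3LYP-D3(BJ)/def2-SVP.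

I take the moving hydrogen. The path gives a charge of 0.14 e on H4 at the reactant end of the path, and then a charge of 0.14 e on H4 at the transition state.

I take the carbon it leaves. The path gives a charge of -0.39 e on C4 at the reactant end of the path, and then a charge of -0.35 e on C4 at the transition state.

I take the carbon it reaches. The path gives a charge of 0.13 e on C6 at the reactant end of the path, and then a charge of 0.08 e on C6 at the transition state.

Back to the carbon chain. I read C4-C9 with a bond order of 1.38 and C8-C2 with a bond order of 1.43. Beside them stand C9-C8 with a bond order of 1.46 and C2-C6 with a bond order of 1.30.

Then the two bonds to the hydrogen. I read H4-C6 with a bond order of 0.45 and H4-C4 with a bond order of 0.46.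

How far have they come? H4-C6 has made 48% of its change in bond order, and H4-C4 has made 52% of its change in bond order. The two forming and breaking bonds have made 50% of their change in bond order on average.

The blind forecast that the transition state would be central holds: this is a central transition state.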